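`COC(=O)C[C:7]#[C:4][C:1]1([O:2][S:3]C)CCC1`

In the reactant, C1 is a ring carbon of a cyclobutane; it bears O2 and is joined to C4 of the triple bond. C7, at the far end of that triple bond, carries a methylene group that leads on to a methyl ester. S3 is bonded to O2 and to a methyl group. The step as drawn is `COC(=O)C[C:7]#[C:4][C:1]1([O:2][S:3]C)CCC1>>COC(=O)C[C:7](=[C:4]=[C:1]1CCC1)[S@@:3](C)=[O:2]`. The step drawn here, read from left to right, is a [2,3]-sigmatropic rearrangement of a propargylic sulfenate to an allenyl sulfoxide.

Reading the two sides against each other, C7-S3 forms and C1-O2 breaks. C4-C1 rises to a double bond, and C7-C4, a triple bond on the left, stands as a double bond on the right. O2 stays on S3, and O2-S3 rises to a double bond.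

What would one expect from these structures alone? The forecaster reasoned that no free cation or anion would be within reach, and it concluded that the path should run through a single stage. The forecaster reasoned that a tertiary propargylic carbon should give up its oxygen readily, because alkyl groups would stabilise the positive character developing there. It concluded that C1-O2 should change before C7-S3. The forecaster argued that the cost of an allene on the cyclobutane should keep the transition state from lying early, but that the strong new sulfur-oxygen bond should pull the other way. It expected a transition state roughly midway. For the barrier, the forecaster reasoned from the weak bond that breaks in a cyclic shift, and it expected the tertiary propargylic position to lower the value slightly.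

The level is B3LYP-D3(BJ)/def2-SVP in the gas phase, the energies are given in electronic energy and a barrier is counted from the minimum at the reactant end of the path, unless something else is named. The charges are IAO charges and the bond orders are of Wiberg's kind, in the IAO basis.

Along the path, the bonds to follow are C7-S3 and C1-O2. In the calculation, 2% into the stretch of the path in which the bonds change, the electronic energy at B3LYP-D3(BJ)/def2-SVP in the gas phase stands at 10.4 kcal/mol above the minimum at the reactant end of the path; C7-S3 is 2.87 Å long (bond order 0.03), C1-O2 is 1.48 Å long (0.86).

Where does the transition state lie? 47% of the stretch of the path in which the bonds change lies before the transition state. On the place of this saddle point, the blind forecast that the transition state would be central holds: early or late is judged here by the bond orders: on average the two forming and breaking bonds have come 50% of their way at the transition state (early under 40%, late over 60%), which makes it central; the place on the way, in per cent of the stretch, is a second measure.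

How high is the climb? The calculation gives a barrier of 23.7 kcal/mol at ωB97M-V/def2-TZVP//B3LYP-D3(BJ)/def2-SVP in the gas phase, in electronic energy, above the minimum at the reactant end of the path. The path's own value is a barrier of 21.5 kcal/mol at B3LYP-D3(BJ)/def2-SVP in the gas phase, in electronic energy, above the minimum at the reactant end of the path. The blind forecast of 19.0 kcal/mol for the barrier in electronic energy above the minimum at the reactant end of the path at B3LYP-D3(BJ)/def2-SVP in the gas phase lies 2.5 kcal/mol under the calculated value.

Do C7-S3 and C1-O2 change together or one after the other? C1-O2 is half changed at 41% of the stretch of the path in which the bonds change, and C7-S3 is half changed at 53% of that stretch. The blind forecast that C1-O2 would change before C7-S3 along the path has the numbers leaning in its favour: they put C1-O2 ahead, though not by enough on every measure for a firm call. The forecast that the path would run in one stage holds: along the path the bonds change in one stage.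

Attention now goes back to the lengths of C7-S3 and C1-O2. 98% into the stretch of the path in which the bonds change, the electronic energy at B3LYP-D3(BJ)/def2-SVP in the gas phase stands at 12.5 kcal/mol above the minimum at the reactant end of the path; C7-S3 is 1.92 Å long (bond order 0.73), C1-O2 is 2.61 Å long (0.06).

The point at 98% of that stretch is not the path's end: its energy stands 2.5 kcal/mol above the minimum at the product end of the path. The step has a reaction energy of 10.0 kcal/mol at B3LYP-D3(BJ)/def2-SVP in the gas phase, in electronic energy, between the minima at the two ends of the path. A basis as small as def2-SVP describes oxidised sulfur poorly. This step's reaction energy is better taken from ωB97M-V/def2-TZVP, which on the same geometries gives +2.2 kcal/mol. By experiment this kind of rearrangement runs downhill, even where a calculation makes it uphill: in solution, propargylic sulfenates as a rule turn wholly into the allenyl sulfoxides.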